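Notes to self, one sulfur-to-nitrogen shift: `CC(C)[C@H:7]([CH:2]=[CH2:5])[S:8][C:3]#[N:6]>>CC(C)/[CH:7]=[CH:2]/[CH2:5][N:6]=[C:3]=[S:8]`. C7 is the stereocentre of the reactant and carries four things: an isopropyl group, one hydrogen, sulfur S8 and a vinyl group. In that vinyl group C2 is the carbon joined to C7, and C5 is the methylene end. S8 holds the cyano group, with C3 joined to S8 and triple-bonded to N6, which makes the reactant a thiocyanate. The nitrogen end of that group and the methylene end of the vinyl group are the two atoms that meet. In one step N6-C5 forms and S8-C7 breaks, and N6, C3, S8, C7, C2 and C5 make up a ring of six atoms at the transition state. The product is an isothiocyanate. In it C7-C2 rises to a double bond, drawn trans, and C2-C5 drops to a single bond. C3-S8 rises to a double bond and N6-C3 goes from triple to double, leaving C3 between two double bonds.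

The numbers of 35 reactions of our own computing, each, as drawn, a [3,3]-sigmatropic rearrangement of an allylic cyanate or thiocyanate to an isocyanate or isothiocyanate, stand together on a card (a summary in numbers, counted over reactions of one class) of this reaction's class; all of them start from an allyl thiocyanate; where a reaction has more than one path, the card counts the one that forms the new stereogenic double bond in the (E) form. The setting: electronic energy, ωB97M-V/def2-TZVP//B3LYP-D3(BJ)/def2-SVP, the gas phase; a barrier is measured from the minimum at the reactant end of the path. On the card the middle eight tenths of the barriers run from 22.5 kcal/mol to 25.4 kcal/mol, around a median of 22.8 kcal/mol. Estimating each member by the median of all the others gives a mean absolute error of 1.0 kcal/mol, and 74% of the members come out within two kcal/mol. Estimated from the other members alone, this reaction's barrier is 22.8 kcal/mol. Computed for this reaction itself, the barrier is 24.8 kcal/mol. Of the card's barriers eight in ten fill a range, and this one lies inside it. The estimate missed by 2.0 kcal/mol, too low; that is larger than the card's mean error of 1.0 kcal/mol. At the saddle point, for N6-C5 the card's middle eight tenths run from 2.16 Å to 2.25 Å, the card's estimate is 2.24 Å, the calculated length 2.17 Å; for S8-C7 the card's middle eight tenths run from 2.60 Å to 2.69 Å, the card's estimate is 2.65 Å, the calculated length 2.66 Å.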